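Both cases start from the same six-membered lactone ring, `CO[c:5]1[cH:3][cH:8][cH:9]c(=O)[o:2]1`. On that ring, C5 bears a methoxy group and is bonded to the ring oxygen O2, while C9 bears a hydrogen and is bonded to the carbonyl carbon. The alkyne partner is `[CH:7]#[C:10]SC` in one member and `[CH:7]#[C:10]C(F)(F)F` in the other: the methylthio group or the trifluoromethyl group stands on C10, and C7 carries a hydrogen in both. The reaction of the methylthio member, as drawn, is `CO[c:5]1[cH:3][cH:8][cH:9]c(=O)[o:2]1.CS[C:10]#[CH:7]>>CO[C@:5]12[CH:3]=[CH:8][C@H:9](C(=O)[O:2]1)[C:10](SC)=[CH:7]2`. The two new bonds are C9-C10 and C5-C7. The varied group sits directly on an atom that gains a bond, and nothing else in the two reactions differs.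

One would expect the methoxy group to push electron density into the ring and raise its occupied frontier orbital. Such a ring should then pair best with an electron-poor partner. The forecaster reasoned that the trifluoromethyl group would lower the empty frontier orbital of the alkyne and sharpen this match. It reasoned that the methylthio group would donate through its sulfur lone pair and widen the frontier gap. The forecaster concluded that the trifluoromethyl member should have the lower barrier, and it judged how wide the gap would be.

Energies are given in electronic energy at ωB97M-V/def2-TZVP//B3LYP-D3(BJ)/def2-SVP in the gas phase, unless something else is named, and a barrier is counted from the separated molecules. On the ranking of the two members, the blind forecast that the trifluoromethyl member would have the lower barrier holds: the barrier in electronic energy above the separated molecules at ωB97M-V/def2-TZVP//B3LYP-D3(BJ)/def2-SVP in the gas phase for the methylthio member, 22.0 kcal/mol, is higher than that for the trifluoromethyl member, 20.2 kcal/mol. The blind forecast of 3.0 kcal/mol for the gap by which the trifluoromethyl member would lie below the other, both barriers taken in electronic energy above the separated molecules at ωB97M-V/def2-TZVP//B3LYP-D3(BJ)/def2-SVP in the gas phase, came out 1.2 kcal/mol too large, which counts as a hit.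

With the methylthio group on C10 in place of the trifluoromethyl group, the computed result is that the barrier in electronic energy above the separated molecules at ωB97M-V/def2-TZVP//B3LYP-D3(BJ)/def2-SVP in the gas phase of the methylthio member lies 1.8 kcal/mol above that of the trifluoromethyl member. In the calculation, the barrier in electronic energy above the separated molecules at B3LYP-D3(BJ)/def2-SVP in the gas phase for the trifluoromethyl member, 16.4 kcal/mol, is lower than that for the methylthio member, 18.1 kcal/mol.

For the saddle points of the two members, charges are IAO charges and bond orders are Wiberg bond orders in the IAO basis, at B3LYP-D3(BJ)/def2-SVP. The transition state is early in both members. The bond to ask about now is the one at the changed carbon, C10, which meets C9. C9-C10 at the transition state of the trifluoromethyl member, 2.17 Å, is shorter than that bond at the transition state of the methylthio member, 2.32 Å. C7, at the other end of the alkyne, carries a hydrogen and meets C5, the carbon with the methoxy group. C5-C7 at the transition state of the methylthio member, 2.10 Å, is shorter than that bond at the transition state of the trifluoromethyl member, 2.27 Å. Taking each structure on its own, C5-C7 at the transition state of the trifluoromethyl member, 2.27 Å, is longer than C9-C10, 2.17 Å, while C9-C10 at the transition state of the methylthio member, 2.32 Å, is longer than C5-C7, 2.10 Å.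

Both paths close a bicyclic lactone, drawn as `CO[C@]12C=C[C@H](C(=O)O1)C(SC)=C2` for the methylthio member and `CO[C@]12C=C[C@H](C(=O)O1)C(C(F)(F)F)=C2` for the trifluoromethyl member. For these ends of the path, the reaction energy in electronic energy between the separate, relaxed molecules of the two sides at ωB97M-V/def2-TZVP//B3LYP-D3(BJ)/def2-SVP in the gas phase for the methylthio member, -37.8 kcal/mol, is higher than that for the trifluoromethyl member, -41.6 kcal/mol.

Back at the saddle points, the two members are about the same in the charge on C9 and the charge on C5, all at the transition state. Turning to the alkyne carbons, the charge on C10 at the transition state of the trifluoromethyl member, -0.09 e, is more positive than that at the transition state of the methylthio member, -0.18 e, and the charge on C7 at the transition state of the methylthio member, -0.29 e, is more negative than that at the transition state of the trifluoromethyl member, -0.22 e.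

Does the charge on C7 go along with the barrier here?

In this pair the lower barrier in electronic energy above the separated molecules at ωB97M-V/def2-TZVP//B3LYP-D3(BJ)/def2-SVP in the gas phase goes with the less negative charge on C7 at the transition state.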